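How far along its path does the saddle point of this step lie, and where does that place the step among the others of its class?

At the reactant end of the path no bond has started to change, and the whole system is a single molecule, the formate ester `COC[C@@H](C)COC=O`. The step as drawn, with labels on the reacting atoms, is `COC[C@@H:2](C)[CH2:9][O:1][CH:3]=[O:4]>>COC[C:2](C)=[CH2:9].[O:1]=[CH:3][OH:4]`. The step drawn here, read from left to right, is an ester pyrolysis (syn elimination of an acid from a carboxylic or carbonic ester).

Read the ester from its formyl end. C3 carries one hydrogen of its own and the carbonyl oxygen O4, and it is joined through the ester oxygen O1 to the methylene carbon C9. C9 bears two hydrogens and is bonded to C2. C2 is a stereocentre as drawn, and its four groups are H2, a methyl group, a methoxymethyl group and C9 with the ester oxygen on it. H2 is the only hydrogen on C2. The ether oxygen of the methoxymethyl group stands one carbon away from C2, and no bond in that group changes in this step.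

The two products are the alkene `[CH2:9]=[C:2](C)COC` and formic acid, `[O:1]=[CH:3][OH:4]`. One bond forms, H2-O4, and two bonds break, H2-C2 and C9-O1. H2 thus passes from carbon to the oxygen that was the carbonyl oxygen of the ester. Three further bonds change their order. C2-C9 rises to a double bond, O1-C3 rises to a double bond, and C3-O4 drops to a single bond. In the alkene, C9 is a terminal methylene, and C2 carries the methyl group and the methoxymethyl group, with its stereocentre gone. In the acid, O1 is now the carbonyl oxygen, O4 is the hydroxyl oxygen, and C3 still carries its own hydrogen. At the saddle point the reacting atoms form a ring of six: H2, C2, C9, O1, C3 and O4.

At B3LYP-D3(BJ)/def2-SVP in the gas phase: electronic energies, counted from the minimum at the reactant end of the path; a bond's progress is the share made of its change in Wiberg bond order between the path's two ends. This step's barrier is 49.7 kcal/mol and its reaction energy +11.2 kcal/mol. At the saddle point H2-O4 measures 1.33 Å (bond order 0.35), H2-C2 measures 1.30 Å (bond order 0.46) and C9-O1 measures 2.02 Å (bond order 0.36). On the mean the three forming and breaking bonds have come 52% of their way at the saddle point; the 208 steps of its class computed alike show a median of 53%, eight of ten between 50% and 55%: this step lies inside that span. Of these steps the half with a reaction energy of +8.8 kcal/mol or under has its saddle points at a median of 52%, the other half at 53%: within a point of each other: in this class the two halves do not part; this step is of the more uphill half. Its class beside two others computed alike, in the order of their median reaction energies; each gives that median and the median of how far the bonds have come at the saddle points: 32 steps of the kind a 1,3-dipolar cycloaddition of a nitrile ylide to a nitrile: -57.0 kcal/mol, 23%; 49 steps of the kind a 1,3-dipolar cycloaddition of a diazo compound to a thiocarbonyl group: -23.1 kcal/mol, 31%; this step's own class, 208 steps: +8.8 kcal/mol, 53%. Within 3 points of the median of this step's class: there lie eight of ten or more of its steps, and so much a next step of the class has to allow for.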